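Could you walk me through which bonds change when these two molecules join into a ring?

Gladly, and we begin with the drawing itself: `Clc1ccc(/[CH:4]=[S+:5]/[O-:7])cc1.C1CC1[C:2]#[CH:6]>>Clc1ccc([C@H:4]2[S:5][O:7][C:2](C3CC3)=[CH:6]2)cc1`. Take the left-hand molecule. C4 carries one hydrogen and a benzene ring, and that ring has a chlorine on the carbon opposite the point of attachment. C4 is drawn double to S5, which bears a positive formal charge. S5 in turn holds O7, which bears a negative formal charge. Now take the second molecule. C2 carries a cyclopropyl group, a ring of three carbons, and it is drawn triple to C6, which carries one hydrogen.

On the right of the arrow, the formal charges are gone and there is a ring of five atoms: C4, S5, O7, C2 and C6. The drawing pairs the carbon with the benzene ring, C4, with the carbon with the hydrogen, C6. It pairs O7 with the carbon with the cyclopropyl group, C2. Two new bonds form in this way, C4-C6 and O7-C2. C4-S5 drops to a single bond, and C6-C2 is drawn double in the ring, with the cyclopropyl group still on C2 and the benzene ring still on C4.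

The step drawn here, read from left to right, is a 1,3-dipolar cycloaddition of a sulfine (a thiocarbonyl oxide) to an alkyne.

Now we can attach numbers to this picture. For the energies, what follows is electronic energy at B3LYP-D3(BJ)/def2-SVP in the gas phase wherever nothing else is named, with each barrier counted from the complex of the two partners. For the bonds, charges are IAO charges and bond orders are Wiberg bond orders in the IAO basis.

Take the pair C4 and C6 and the pair O7 and C2, where the new bonds are drawn. On the computed path, at 4% of the stretch of the path in which the bonds change the electronic energy at B3LYP-D3(BJ)/def2-SVP in the gas phase is 10.0 kcal/mol above the complex of the two partners, with C4-C6 at 2.55 Å (bond order 0.07), O7-C2 at 2.58 Å (0.05).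

Where does the transition state lie? The transition state lies at 36% of the stretch of the path in which the bonds change.

How high is it? The calculation gives a 17.5 kcal/mol barrier in electronic energy above the complex of the two partners at B3LYP-D3(BJ)/def2-SVP in the gas phase. Beside it stands a 23.8 kcal/mol barrier in electronic energy above the complex of the two partners at ωB97M-V/def2-TZVP//B3LYP-D3(BJ)/def2-SVP in the gas phase.

How far have the bond changes come at that saddle point? Judged by how far the bond changes have come at the transition state, 30% on average (under 40% early, over 60% late), the transition state is early; the per cent of the stretch says where it lies on the way, which is another measure. Along the path the bonds change in one stage.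

Past the transition state, look again at the same two pairs of atoms, C4 with C6 and O7 with C2. Here, at 77% of the stretch of the path in which the bonds change the electronic energy at B3LYP-D3(BJ)/def2-SVP in the gas phase is 13.3 kcal/mol below the complex of the two partners, with C4-C6 at 1.66 Å (bond order 0.91), O7-C2 at 1.78 Å (0.75).

The point at 77% of that stretch is not the path's end: its energy stands 41.3 kcal/mol above the minimum at the product end of the path. The calculation assigns the step a reaction energy in electronic energy between the minima at the two ends of the path at B3LYP-D3(BJ)/def2-SVP in the gas phase that comes to -54.6 kcal/mol. The def2-SVP basis is too small for the bonds of oxidised sulfur. With the geometries unchanged, a better level, ωB97M-V/def2-TZVP, gives this step a reaction energy of -48.3 kcal/mol.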